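`C[NH:8][N:2](O)[O:1][CH3:5]>>C[NH:8][CH3:5].O[N:2]=[O:1]`

Of the three places on the path, is it at the transition state that the nitrogen of the methylamino group is most positive and the oxygen of the methoxy group most negative?

As drawn, `C[NH:8][N:2](O)[O:1][CH3:5]` is a chain in which a central nitrogen bears a hydroxyl group, a methoxy group and a methylamino group. It gives `C[NH:8][CH3:5]` and `O[N:2]=[O:1]`. C5-N8 forms, while C5-O1 and N2-N8 break. The reacting atoms form a ring of four atoms at the transition state.

In the calculation, at the product end of the path the product molecules lie side by side in one complex.

Atom by atom, the IAO charge, at B3LYP-D3(BJ)/def2-SVP, in e at the reactant end of the path, then at the transition state, then at the product end: C5 -0.20, -0.35, -0.27; O1 -0.30, -0.45, -0.27; N2 0.14, 0.23, 0.28; N8 -0.32, -0.16, -0.37.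

N8 is the nitrogen of the methylamino group, joined to the central nitrogen N2, and O1 is the methoxy oxygen between N2 and the methyl carbon. Of the three places it is at the transition state that N8 is most positive: by 0.16 e against the reactant end of the path, by 0.21 e against the product end; of the three places it is at the transition state that O1 is most negative: by 0.15 e against the reactant end of the path, by 0.18 e against the product end.

C5 is the methyl carbon of the methoxy group, bonded to O1 in the drawing. The two largest shifts toward negative charge among the labelled atoms on the way to the transition state are C5's and O1's: 0.15 e and 0.15 e.

The Wiberg bond orders (IAO basis, at B3LYP-D3(BJ)/def2-SVP) of the bonds that change, again at the reactant end of the path, the transition state and the product end: C5-N8 0.01, 0.38, 1.04; C5-O1 0.94, 0.38, 0.00; N2-N8 0.98, 0.99, 0.04; N2-O1 0.99, 1.27, 1.85.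

C5-O1 is the carbon-oxygen bond of the methoxy group, and N2-N8 is the nitrogen-nitrogen bond of the chain. Of the bonds that form or break, C5-O1, which breaks, has come furthest at the transition state, 60% of its change in bond order, and N2-N8, which breaks, least, -2%.

The synchronicity at the transition state is 0.48: it is counted only over the bonds that form or break (C5-N8, C5-O1 and N2-N8), not over those that only change their order, and 1 would mean that all of them have gone through the same share of their change in bond order.

Added up over the changing bonds that end at one atom, the Wiberg orders at the reactant end of the path, at the transition state and at the product end come to: N8 (C5-N8 and N2-N8): 0.99, 1.37, 1.08, highest at the transition state; O1 (C5-O1 and N2-O1): 1.93, 1.65, 1.85, lowest at the transition state; C5 (C5-N8 and C5-O1): 0.95, 0.76, 1.04, lowest at the transition state.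

Of every 100 labelled nitrogen and oxygen atoms, in the steps computed for this set as this one was, that have two or more changing bonds and are more positive at the transition state than at either end of the path, the sum of these bonds' orders is highest at the transition state, by 0.10 or more against both ends, in 97, neither highest nor lowest by that much in 2, and lowest in 1; N8 is one of the 97 with the highest sum at the transition state.

For the passage of the methyl group from O1 to N8, the computed path has a barrier in electronic energy above the minimum at the reactant end of the path at ωB97M-V/def2-TZVP//B3LYP-D3(BJ)/def2-SVP in the gas phase that comes to 60.4 kcal/mol.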